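`C[C:4](C)=[CH2:6].N/[CH:9]=[N:8]\O`

The ring of atoms in which the bonds change holds four atoms at the saddle point, C4, C6, C9 and N8, in the step `C[C:4](C)=[CH2:6].N/[CH:9]=[N:8]\O>>C[C:4]1(C)[N:8](O)[CH:9](N)[CH2:6]1`. The molecule `[CH2:6]=[C:4](C)C` has two methyl groups on C4 and a methylene end at C6. In `N/[CH:9]=[N:8]\O` the amino group stands on C9 and the hydroxyl group on N8.

Which end of one molecule meets which end of the other? The methylene end C6 meets C9, and C4 meets N8. C6-C9 forms and C4-N8 forms, two new bonds. C4-C6 drops to a single bond, and C9-N8 drops to a single bond.

What do the drawn atoms make? The product `C[C:4]1(C)[CH2:6][CH:9](N)[N:8]1O` carries a ring of four atoms. Read round that ring, C4 is bonded to C6, C6 to C9, C9 to N8 and N8 back to C4.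

Where were the structures found? The saddle point and the minima on both sides were optimised at B3LYP-D3(BJ)/def2-SVP in the gas phase. The other two levels here, B3LYP/def2-SVP and M06-2X/def2-TZVP, are single points on those geometries.

What does each single point do to the barrier of this step? Unless something else is named, an energy here is an electronic energy at B3LYP-D3(BJ)/def2-SVP in the gas phase, and a barrier is counted from the separated molecules. For the first single point, set against B3LYP-D3(BJ)/def2-SVP, B3LYP/def2-SVP//B3LYP-D3(BJ)/def2-SVP raises the barrier, counted from the separated molecules, by 7.2 kcal/mol, both in electronic energy in the gas phase. Turning to the second, set against B3LYP-D3(BJ)/def2-SVP, M06-2X/def2-TZVP//B3LYP-D3(BJ)/def2-SVP raises the barrier, counted from the separated molecules, by 5.5 kcal/mol, both in electronic energy in the gas phase.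

How high is the barrier itself at each level? In the calculation, with the saddle point and the minima on both sides kept as optimised at B3LYP-D3(BJ)/def2-SVP, the barrier in electronic energy above the separated molecules in the gas phase comes to 57.2 kcal/mol at B3LYP-D3(BJ)/def2-SVP, 64.4 kcal/mol at B3LYP/def2-SVP and 62.7 kcal/mol at M06-2X/def2-TZVP.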